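Let us start with what is drawn. Partner A is `[CH2:8]=[N+:2](C)[N-:4]C(C)=O`, which bears N2, N4 and C8, and partner B is `[CH2:7]=[CH:6]OC(=O)OC`, which bears C6 and C7. In partner A the methylene carbon C8 is doubly bonded to N2, which carries a methyl group and the formal positive charge. N2 is singly bonded to N4, which carries the formal negative charge and an acetyl group. In partner B the terminal methylene C7 is doubly bonded to C6, and C6 carries the oxygen of a methyl carbonate group. The product `COC(=O)O[C@@H:6]1[CH2:7][CH2:8][N:2](C)[N:4]1C(C)=O` is a five-membered ring. To get there, C8-C7 forms and N4-C6 forms. C8-N2 drops to a single bond, and C7-C6 drops to a single bond.

What would one anticipate from these drawings alone? The forecaster reasoned that the oxygen on C6 should push electron density toward C7. It reasoned that C8 should be the electrophilic end of the three-atom unit. The forecaster concluded that C8-C7 would therefore be further developed at the transition state than N4-C6. It thought that the acetyl group should weaken N4 as a donor, and that positive charge on C6 would be tolerated next to the oxygen. The forecaster therefore expected a tighter carbon-carbon contact and a distinctly more open nitrogen-carbon contact. For the climb, the forecaster argued that the acetyl group should make the three-atom unit reactive, while the carbonate would be a weaker donor than a plain alkoxy group.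

Now we go to the exo saddle point itself. The optimised structure has lengths of 2.22 Å for C8-C7 and 2.27 Å for N4-C6 at the transition state. On the carbon-carbon contact, the forecast of 2.15 Å for C8-C7 was 0.07 Å too short, which counts as a hit. The forecast of 2.50 Å for N4-C6 was 0.23 Å too long.

How far has each new bond come? One convention before we answer: charges are IAO charges and bond orders are Wiberg bond orders in the IAO basis, at B3LYP-D3(BJ)/def2-SVP. We find a bond order of 0.35 for C8-C7 at the transition state and a bond order of 0.26 for N4-C6. The two old double bonds come next, with a bond order of 1.42 for C8-N2 and a bond order of 1.55 for C7-C6. The vibration that carries the system over has a single imaginary frequency of 347i cm-1. As to which of the two new bonds has the advantage, the blind forecast that C8-C7 would be further along than N4-C6 at the transition state has the numbers leaning in its favour: they put C8-C7 ahead, though not by enough on every measure for a firm call. Where between the two ends do we stand? The saddle point is early, and along the path the bonds change in one stage.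

Which partner hands over electrons? The calculation finds a net charge of 0.00 e on partner A at the transition state.

Only now the energies, and for these barriers are counted from the complex of the two partners; unless something else is named they are given in electronic energy, in the gas phase, at B3LYP-D3(BJ)/def2-TZVP//B3LYP-D3(BJ)/def2-SVP. The climb comes out as a barrier in electronic energy above the complex of the two partners at B3LYP-D3(BJ)/def2-TZVP//B3LYP-D3(BJ)/def2-SVP in the gas phase that comes to 10.8 kcal/mol. The step ends with a reaction energy in electronic energy between the minima at the two ends of the path at B3LYP-D3(BJ)/def2-TZVP//B3LYP-D3(BJ)/def2-SVP in the gas phase that comes to -34.3 kcal/mol. Back to the height of the climb: the blind forecast of 15.5 kcal/mol for the barrier in electronic energy above the complex of the two partners at B3LYP-D3(BJ)/def2-TZVP//B3LYP-D3(BJ)/def2-SVP in the gas phase was 4.7 kcal/mol too high.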